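The forecaster had the drawn structures, the list of bonds that change, the level and the medium. It had no energy, distance, bond order or charge from the calculation. What it saw was this reaction: `C[C:5]([CH:4]=[C:7](C)C)=[C:8](N)N>>C[C:5]1=[CH:4][C:7](C)(C)[C:8]1(N)N`. On the left, an open chain of four carbons runs C8, C5, C4, C7, with double bonds drawn between C8 and C5 and between C4 and C7. C8 carries two amino groups, C5 carries one methyl group, C4 carries one hydrogen and C7 carries two methyl groups. On the right, the same four carbons stand in a four-membered ring, and the one remaining double bond lies between C5 and C4. C8-C7 forms, C8-C5 drops to a single bond, C5-C4 rises to a double bond and C7-C4 drops to a single bond. The two ends of the chain thus become neighbours in the ring.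

The forecaster reasoned that this was a thermal electrocyclic ring closure of a conjugated diene. It reasoned that the price would be the lost conjugation, the twisting of the termini out of plane and the building of a four-membered ring. The forecaster assumed that the termini would have to rotate in a correlated way before any bonding was gained. It reasoned that the two amino groups on C8 would lower the barrier somewhat by stabilizing that carbon as it pyramidalized. The forecaster concluded that the barrier should lie somewhat below that of an unsubstituted diene. The forecaster expected the closure to run uphill, since the ring would hold one pi bond in place of two and the amino groups would lose their conjugation. Because the step should be uphill, the transition state should sit late, with the forming bond already fairly short.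

Now to the calculation. For all that follows, energies are given in electronic energy at ωB97M-V/def2-TZVP//B3LYP-D3(BJ)/def2-SVP in the gas phase, unless something else is named, and a barrier is counted from the minimum at the reactant end of the path. The balance of the whole step is an 11.5 kcal/mol reaction energy in electronic energy between the minima at the two ends of the path at ωB97M-V/def2-TZVP//B3LYP-D3(BJ)/def2-SVP in the gas phase. The next question is how high the saddle point stands. Keeping the structures of the saddle point and of the minima on both sides as B3LYP-D3(BJ)/def2-SVP gave them, the barrier in electronic energy above the minimum at the reactant end of the path in the gas phase is 44.5 kcal/mol at B3LYP-D3(BJ)/def2-SVP, 48.1 kcal/mol at M06-2X/def2-TZVP and 46.4 kcal/mol at ωB97M-V/def2-TZVP. The blind forecast of 36.0 kcal/mol for the barrier in electronic energy above the minimum at the reactant end of the path at ωB97M-V/def2-TZVP//B3LYP-D3(BJ)/def2-SVP in the gas phase came out 10.4 kcal/mol too low.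

The distance between the two carbons that meet comes next. The optimised structures have C8-C7 at 1.62 Å at the product end of the path and C8-C7 at 2.24 Å at the transition state. The forecast of 2.15 Å for C8-C7 came out 0.09 Å too short, which counts as a hit.

Two further quantities describe the saddle point itself. Charges are IAO charges and bond orders are Wiberg bond orders in the IAO basis, at B3LYP-D3(BJ)/def2-SVP. Take the two carbons that meet. The calculation assigns C8 with a charge of 0.22 e at the reactant end of the path alongside C8 with a charge of 0.23 e at the transition state. For the other carbon, the values are C7 with a charge of 0.00 e at the reactant end of the path and C7 with a charge of -0.03 e at the transition state.

The four bonds on the list can now be read one by one. The computed structure has a C8-C7 bond order of 0.41, and C8-C7 stands at 43% of its change in bond order. Beside it stand a C8-C5 bond order of 1.18, a C5-C4 bond order of 1.58 and a C7-C4 bond order of 1.28. Along the path the bonds change in one stage. Where the saddle point lies along that path is the remaining question. The blind forecast that the transition state would be late does not hold: the saddle point is central.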